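Look first at what you can read off the drawing of the cyclopentyl member: `C/[N:5]=[CH:7]/[O:8][c:2]1ncc(C2CCCC2)cn1>>C[N:5]([CH:7]=[O:8])[c:2]1ncc(C2CCCC2)cn1`. Which groups sit on the reacting atoms? C2 is a pyrimidine ring carbon between the two ring nitrogens, and it carries O8. O8 is joined to C7, which bears one hydrogen, and N5, double-bonded to C7, carries a methyl group. In this step C2-N5 forms and C2-O8 breaks; O8-C7 rises to a double bond and C7-N5 drops to a single bond.

Now take the reactant of the other member: `C/[N:5]=[CH:7]/[O:8][c:2]1ncc(-c2ccccc2Cl)cn1`. What has been changed? Only the group on the ring carbon opposite C2: you had cyclopentyl there, and you now have 2-chlorophenyl. That carbon is none of the reacting atoms and is bonded to none of them; it lies further off, across the ring.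

What should this change do? The forecaster pictured negative charge gathering on the pyrimidine ring at the transition state. It reasoned that the cyclopentyl group should push a little electron density into the ring. The forecaster judged that the 2-chlorophenyl group would draw charge away by conjugation and induction. The forecaster reasoned that a remote group would act only through the ring. It concluded that the 2-chlorophenyl member would have the lower barrier, and it guessed the size of the gap.

Here the level is ωB97M-V/def2-TZVP//B3LYP-D3(BJ)/def2-SVP in the gas phase, energies are told in electronic energy and a barrier is measured from the reactant at its lowest located minimum, save where something else is named. On the direction of the effect, the blind forecast that the 2-chlorophenyl member would have the lower barrier holds: the barrier in electronic energy above the reactant at its lowest located minimum at ωB97M-V/def2-TZVP//B3LYP-D3(BJ)/def2-SVP in the gas phase for the cyclopentyl member, 36.7 kcal/mol, is higher than that for the 2-chlorophenyl member, 34.7 kcal/mol. The blind forecast of 1.5 kcal/mol for the gap by which the 2-chlorophenyl member would lie below the other, both barriers taken in electronic energy above the reactant at its lowest located minimum at ωB97M-V/def2-TZVP//B3LYP-D3(BJ)/def2-SVP in the gas phase, came out 0.5 kcal/mol too small, which counts as a hit.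

What does the one change do to the barrier, then? The barrier in electronic energy above the reactant at its lowest located minimum at ωB97M-V/def2-TZVP//B3LYP-D3(BJ)/def2-SVP in the gas phase of the cyclopentyl member lies 2.0 kcal/mol above that of the 2-chlorophenyl member.

Now open the two transition states, and ask about C2-N5, then C2-O8, then how evenly the pair moves. By bond order is meant the Wiberg bond order in the IAO basis, at B3LYP-D3(BJ)/def2-SVP. The two members are about the same in the mean share of their change in bond order that the two forming and breaking bonds have made, the share of its change in bond order that C2-N5 has made, the share of its change in bond order that C2-O8 has made and the synchronicity, all at the transition state.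

Where on the path does the saddle point stand? The transition state is central in both members.

And where does the step end? The reaction energy in electronic energy between the reactant and the product, each at its lowest located minimum at ωB97M-V/def2-TZVP//B3LYP-D3(BJ)/def2-SVP in the gas phase for the 2-chlorophenyl member, -24.2 kcal/mol, and that for the cyclopentyl member, -23.8 kcal/mol, are about the same.

Finally, how far does the effect hang on the method? The barrier in electronic energy above the reactant at its lowest located minimum at B3LYP-D3(BJ)/def2-SVP in the gas phase for the cyclopentyl member, 35.3 kcal/mol, is higher than that for the 2-chlorophenyl member, 33.6 kcal/mol.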